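`CC(C)/[CH:2]=[S+:7]/[O-:5].CC(=O)OC[C:9]#[C:4]C`

Student: What changes in this ring closure when the group on C9 is swapped from acetoxymethyl to oxazol-2-yl?

Tutor: Begin with the single change. One alkyne, `C[C:4]#[C:9]COC(C)=O`, carries an acetoxymethyl group on C9, and the other, `C[C:4]#[C:9]c1ncco1`, carries an oxazol-2-yl group on C9. Everything else is shared: C4 has its methyl group in both alkynes, and the other reactant is `CC(C)/C=[S+]/[O-]` in both. Written out with labels, the oxazol-2-yl reaction is `CC(C)/[CH:2]=[S+:7]/[O-:5].C[C:4]#[C:9]c1ncco1>>CC(C)[C@H:2]1[S:7][O:5][C:4](C)=[C:9]1c1ncco1`.

Now read the structures. C2-C9 forms, O5-C4 forms, C2-S7 drops to a single bond, and C4-C9 drops from a triple to a double bond. The changed group therefore sits directly on an atom that gains a bond. The products are `CC(=O)OC[C:9]1=[C:4](C)[O:5][S:7][C@@H:2]1C(C)C` and `C[C:4]1=[C:9](c2ncco2)[C@@H:2](C(C)C)[S:7][O:5]1`, each with a five-membered ring made of C2, S7, O5, C4 and C9.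

That leaves some open questions. What does the change do to the barrier? How evenly do the new bonds form in each member? What charge sits on the two alkyne carbons? Where does each step end?

Take the barrier to begin with. For the energies, the level is ωB97M-V/def2-TZVP//B3LYP-D3(BJ)/def2-SVP in the gas phase and the energies are given in electronic energy, unless something else is named; a barrier is counted from the complex of the two partners. In the calculation, going from the acetoxymethyl member to the oxazol-2-yl member lowers the barrier in electronic energy above the complex of the two partners at ωB97M-V/def2-TZVP//B3LYP-D3(BJ)/def2-SVP in the gas phase by 2.8 kcal/mol, from 27.7 kcal/mol to 24.9 kcal/mol.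

Now look inside the transition states, where the reacting atoms form a ring of five atoms. For bonds and charges, bond orders are Wiberg bond orders in the IAO basis and charges are IAO charges, at B3LYP-D3(BJ)/def2-SVP. The group stands on C9. The bond to ask about now is C2-C9, with O5-C4 as its counterpart on the other alkyne carbon. Taking this pair of bonds, C2-C9 and O5-C4 are about equally far along at the transition state of the oxazol-2-yl member. Setting the two members side by side, the synchronicity at the transition state of the oxazol-2-yl member, 0.99, is larger than that at the transition state of the acetoxymethyl member, 0.87. For the overall progress of the new bonds and for the oxygen, the two members are about the same in the mean share of their change in bond order that the two forming bonds have made and the charge on O5, all at the transition state. As for the position on the path, the transition state is early in both members.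

Next come the alkyne carbons. At the atom that carries the changed group, the charge on C9 at the transition state of the oxazol-2-yl member, -0.17 e, is more negative than that at the transition state of the acetoxymethyl member, -0.13 e. At the carbon that carries the methyl group, the charge on C4 at the transition state of the acetoxymethyl member, 0.07 e, is more negative than that at the transition state of the oxazol-2-yl member, 0.10 e.

Finally, look at the finished rings: the reaction energy in electronic energy between the minima at the two ends of the path at ωB97M-V/def2-TZVP//B3LYP-D3(BJ)/def2-SVP in the gas phase for the oxazol-2-yl member, -52.2 kcal/mol, is lower than that for the acetoxymethyl member, -49.0 kcal/mol.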